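The bonds to be made and broken carry their atom labels in the reaction as drawn: `FC(F)(F)[C:5]#[N+:7][O-:1].C/[CH:2]=[N:3]/c1ccc(F)cc1>>C[C@H:2]1[O:1][N:7]=[C:5](C(F)(F)F)[N:3]1c1ccc(F)cc1`. As drawn, from left to right, this step is a 1,3-dipolar cycloaddition of a nitrile oxide to an imine. Two bonds have to be made, C5-N3 and O1-C2, and no bond has to be broken outright. The nitrile oxide `[O-:1][N+:7]#[C:5]C(F)(F)F` supplies a chain of three reacting atoms, C5, N7 and O1. In this chain C5 is triply bonded to N7, N7 carries the formal positive charge, and O1, singly bonded to N7, carries the formal negative charge. Beyond N7, C5 bears one substituent, a trifluoromethyl group. The imine `C/[CH:2]=[N:3]/c1ccc(F)cc1` supplies two reacting atoms, C2 and N3, joined by a double bond. C2 bears a methyl group and one hydrogen, and N3 bears a benzene ring with a fluorine atom para to the nitrogen. Of the two ways of pairing these ends, the drawn product has O1 on C2 and C5 on N3. The N3-C2 double bond drops to a single bond, and C5-N7 drops from a triple to a double bond. O1-N7 is drawn as a single bond on both sides of the reaction. At the transition state the reacting atoms form a ring of five atoms. The product `C[C@H:2]1[O:1][N:7]=[C:5](C(F)(F)F)[N:3]1c1ccc(F)cc1` holds a new five-membered ring and no formal charges. In it, C2 is a stereocentre bearing O1, N3, the methyl group and hydrogen, N3 bears C2, C5 and the aryl ring, and C5 keeps its trifluoromethyl group. In this class two molecules meet at the saddle point; level, geometries and harmonic frequencies: B3LYP-D3(BJ)/def2-SVP, gas phase; both barriers count from the separated molecules. The energy that vibrations keep at absolute zero, the zero-point energy, differs between starting point and saddle point: that difference is added. 2.2 kcal/mol in electronic energy, 2.7 kcal/mol with zero-point energy: a correction of +0.5 kcal/mol. 57 reactions counted for the class: a median correction of +0.8 kcal/mol, four in five between +0.5 kcal/mol and +1.4 kcal/mol. Adding 0.8 kcal/mol to the electronic barrier of each of these reactions gave the one with zero-point energy to within 0.6 kcal/mol in at least four cases in five: the margin to keep. Here: 2.2 kcal/mol plus 0.8 kcal/mol makes 3.0 kcal/mol, against 2.7 kcal/mol computed: 0.3 kcal/mol apart, inside the margin.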